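When I get a result like this, I start with the drawing and ask what sits where. The step as drawn is `CC[N:6]=[N+:4]=[N-:3].N#CC[CH:2]=[CH2:7]>>CC[N:6]1[N:4]=[N:3][C@H:2](CC#N)[CH2:7]1`. The azide `CC[N:6]=[N+:4]=[N-:3]` is a chain of three nitrogens. N6 carries the ethyl group, N4 in the middle holds the formal plus charge, and N3 at the open end holds the formal minus charge and has no substituent at all. The alkene `[CH2:7]=[CH:2]CC#N` has two carbons to offer. C7 is a plain methylene end with two hydrogens. C2 has one hydrogen and a methylene group that leads on to the cyano group, so the cyano group stands one carbon removed from the reacting double bond. As drawn, from left to right, this step is a 1,3-dipolar cycloaddition of an azide to an alkene.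

Reading across the arrow, two bonds form, N6-C7 and N3-C2. The nitrogen with the ethyl group ends up on the methylene end, and the open-end nitrogen on the carbon with the side chain. N6-N4 drops to a single bond, and C7-C2 drops to a single bond. The product `CC[N:6]1[CH2:7][C@@H:2](CC#N)[N:3]=[N:4]1` is a five-membered ring of three nitrogens and two carbons, with the ethyl group on N6 and the side chain on C2, which is a stereocentre as drawn. The drawing leaves open where the top of the climb lies, and how the two new bonds share the work.

For the numbers that come, here the level is B3LYP-D3(BJ)/def2-SVP in the gas phase, energies are told in electronic energy and a barrier is measured from the complex of the two partners, save where something else is named. Bond orders are Wiberg bond orders in the IAO basis.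

Where on the way does the transition state lie? The transition state is reached at 46% of the stretch of the path in which the bonds change. The atoms to watch at that spot are N6, C7, N3 and C2: once 46% of the stretch of the path in which the bonds change lies behind, the electronic energy at B3LYP-D3(BJ)/def2-SVP in the gas phase has come to 17.4 kcal/mol above the complex of the two partners; N6-C7 measures 2.11 Å (bond order 0.35), N3-C2 measures 2.17 Å (0.35). How much of the bond change has happened by then? The two forming bonds have made 36% of their change in bond order at the transition state, on average: by that measure (under 40% early, over 60% late) it is early; where it lies on the way, in per cent of the stretch, is another measure. For the cost of getting there, the calculation puts the climb at a 17.4 kcal/mol barrier above the complex of the two partners, in electronic energy at B3LYP-D3(BJ)/def2-SVP in the gas phase. Right beside it stands a 21.8 kcal/mol barrier above the complex of the two partners, in electronic energy at ωB97M-V/def2-TZVP//B3LYP-D3(BJ)/def2-SVP in the gas phase.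

Now the order of events. Do N6-C7 and N3-C2 change together, or one after the other? Along the path N6-C7 and N3-C2 change together. And where does each of them reach its midway mark? N6-C7 reaches half of its change at 56% of the stretch of the path in which the bonds change, and N3-C2 reaches half of its change at 56% of that stretch. Along the path the bonds change in one stage.

Now N6-C7 and N3-C2 once more: once 97% of the stretch of the path in which the bonds change lies behind, the electronic energy at B3LYP-D3(BJ)/def2-SVP in the gas phase has come to 14.8 kcal/mol below the complex of the two partners; N6-C7 measures 1.58 Å (bond order 0.91), N3-C2 measures 1.62 Å (0.91). From the point at 97% of that stretch the energy has 8.2 kcal/mol yet to fall to the minimum at the product end of the path. The calculation gives a reaction energy that comes to -23.0 kcal/mol between the minima at the two ends of the path, in electronic energy at B3LYP-D3(BJ)/def2-SVP in the gas phase.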